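On seeing `[CH2:6]=[O+:1][O-:8].COC(=O)[C:9](SC)=[CH2:5]>>COC(=O)[C@@:9]1(SC)[CH2:6][O:1][O:8][CH2:5]1`, the forecaster reasoned that the ester group and the methylthio group on C9 should stabilize any partial charge or radical character that developed at that carbon. The step drawn here, read from left to right, is a 1,3-dipolar cycloaddition of a carbonyl oxide to an alkene. Among the labelled atoms, partner A is `[CH2:6]=[O+:1][O-:8]`, which bears O1, C6 and O8, and partner B is `[CH2:5]=[C:9](SC)C(=O)OC`, which bears C5 and C9. O1 stands between C6 and O8 in partner A, and C5 and C9 are the two carbons of the double bond in partner B. Two bonds form, C6-C9 and O8-C5, while C6-O1 and C9-C5 each drop to a single bond. The product is a five-membered ring with two adjacent oxygen atoms.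

The forecaster mistook the terminal oxygen O8 for the electrophilic end, which in a carbonyl oxide is the carbon, and pictured the methylene end C5 as open to attack. It reasoned that O8 should reach C5 first, and that C9 would carry the developing character while the C6-C9 contact trailed. The forecaster expected O8-C5 to be short at the transition state and C6-C9 to be still long. The forecaster reasoned that a carbonyl oxide should be highly reactive and that its addition to a terminal alkene should release much energy. The forecaster concluded that the transition state should come early and that the barrier above the complex should be low.

The transition state examined in the calculation has the exo shape, with the ester carbonyl group s-cis to the reacting C9-C5 double bond. This saddle point carries a single imaginary frequency of 263i cm-1, and the path runs in one stage. Of the stretching of the two forming bonds in the imaginary mode, O8-C5 makes up 51%.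

The carbon-carbon contact is the first distance to consider. The optimised structure has C6-C9 measuring 2.46 Å at the transition state. The forecast of 2.65 Å for C6-C9 came out 0.19 Å too long. The contact between oxygen and the methylene carbon is the second, and here the saddle point shows O8-C5 measuring 2.20 Å. The forecast of 2.05 Å for O8-C5 came out 0.15 Å too short, which counts as a hit. The finished ring has C6-C9 measuring 1.55 Å at the product end of the path and O8-C5 measuring 1.42 Å.

The next measure is bonding itself: the bond orders are of Wiberg's kind, in the IAO basis and the charges are IAO charges, at B3LYP-D3(BJ)/def2-SVP. The saddle point carries a bond order of 0.20 for C6-C9 at the transition state and a bond order of 0.27 for O8-C5. In the same structure, the two bonds drawn double in the reactants stand at a bond order of 1.43 for C6-O1 and a bond order of 1.55 for C9-C5. Measured along the path, C6-C9 has made 18% of its change in bond order, and O8-C5 has made 26% of its change in bond order. The two forming bonds have made 22% of their change in bond order on average. The blind forecast that the transition state would be early holds: this is an early transition state.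

Charges at the oxygen-carbon contact offer another view of the same structure. The calculation places -0.43 e on O8 at the reactant end of the path and -0.38 e on O8 at the transition state. The carbon of that contact bears -0.27 e on C5 at the reactant end of the path and -0.19 e on C5 at the transition state.

The frontier orbitals describe the two molecules before they meet. One side offers the HOMO of partner A at -6.7 eV at B3LYP-D3(BJ)/def2-SVP and the LUMO of partner A at -2.6 eV at B3LYP-D3(BJ)/def2-SVP. The other side offers the HOMO of partner B at -6.1 eV at B3LYP-D3(BJ)/def2-SVP and the LUMO of partner B at -1.3 eV at B3LYP-D3(BJ)/def2-SVP. Set against each other, the gap from the HOMO of partner A to the LUMO of partner B at B3LYP-D3(BJ)/def2-SVP, 5.5 eV, is larger than the gap from the HOMO of partner B to the LUMO of partner A at B3LYP-D3(BJ)/def2-SVP, 3.5 eV.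

The energies remain. For these, energies are given in electronic energy with zero-point energy at ωB97M-V/def2-TZVP//B3LYP-D3(BJ)/def2-SVP in the gas phase, unless something else is named, and a barrier is counted from the complex of the two partners. The full course of the step comes to a -53.2 kcal/mol reaction energy in electronic energy with zero-point energy between the minima at the two ends of the path at ωB97M-V/def2-TZVP//B3LYP-D3(BJ)/def2-SVP in the gas phase. For the climb to the saddle point, the calculation gives a 4.8 kcal/mol barrier in electronic energy with zero-point energy above the complex of the two partners at ωB97M-V/def2-TZVP//B3LYP-D3(BJ)/def2-SVP in the gas phase. The blind forecast of 6.0 kcal/mol for the barrier in electronic energy with zero-point energy above the complex of the two partners at ωB97M-V/def2-TZVP//B3LYP-D3(BJ)/def2-SVP in the gas phase came out 1.2 kcal/mol too high, which counts as a hit.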